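Student: How high is the barrier when `[H]/N=C(/C(C)CC)N(C)C` splits off ethene, and what does the saddle point look like?

A good way into your question is to set a blind forecast beside the calculation. The forecaster could see the drawn structures, the list of bonds that change, and the method to be used. It could see no energy, no distance and no bond order.

Here is what anyone can read off the drawing, `[H]/[N:3]=[C:2](\N(C)C)[CH:4](C)[CH2:9][CH3:1]>>CN(C)/[C:2]([NH2:3])=[CH:4]/C.[CH2:1]=[CH2:9]`. In the reactant, N3 is doubly bonded to C2, and C2 carries a dimethylamino group and C4. C4 bears a methyl group and the two-carbon chain of C9 and C1, and H1 sits on C1. Between reactant and products N3-H1 forms, C1-H1 breaks and C4-C9 breaks. C9-C1 rises to a double bond, C4-C2 rises to a double bond, and C2-N3 drops to a single bond. The six reacting atoms N3, C2, C4, C9, C1 and H1 make up a ring at the saddle point. The products are `C/C=C(\N)N(C)C` and `C=C`.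

Now the reasoning of the forecast. The forecaster reasoned that the barrier should be high, since a strong bond from carbon to hydrogen and a bond between two carbons would both have to be weakened before the new bonds repay the cost. It thought that a nitrogen atom as the taker of the hydrogen would ease the transfer. The forecaster argued that the dimethylamino group on C2 and the methyl group on C4 would each help somewhat. For the geometry, the forecaster expected C1-H1 to be well stretched and C4-C9 to be considerably elongated. The forecaster judged that the transition state would be central.

Then the calculation. A word on what the quantities mean: the bond orders are of Wiberg's kind, in the IAO basis and the charges are IAO charges, at B3LYP-D3(BJ)/def2-SVP on the data set's geometries. The geometry of the six-membered ring comes out with lengths of 1.13 Å for N3-H1 and 1.66 Å for C1-H1 and 2.00 Å for C4-C9 at the transition state. For the hydrogen transfer the calculation gives an N3-H1 bond order of 0.65 and a C1-H1 bond order of 0.26. For the carbon skeleton it gives a C4-C9 bond order of 0.53. On the two breaking bonds: the bond order of C4-C9 at the transition state, 0.53, is larger than that of C1-H1, 0.26. On how much each has changed: N3-H1 has made 70% of its change in bond order at the transition state, and C1-H1 has made 72% of its change in bond order. For the bond between the two carbons, C4-C9 has made 46% of its change in bond order. Set side by side, N3-H1 is further along than C4-C9 at the transition state, and at the transition state, C1-H1 is further along than C4-C9. Over all three, on average the three forming and breaking bonds stand at 63% of their change in bond order at the transition state. The three bonds that only change their order show a C9-C1 bond order of 1.41, a C4-C2 bond order of 1.27 and a C2-N3 bond order of 1.33. The charges around the moving hydrogen are H1 with a charge of 0.22 e, C1 with a charge of -0.48 e and N3 with a charge of -0.47 e.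

That brings us to the energies, and a convention is needed: unless something else is named, an energy here is an electronic energy at B3LYP-D3/TZVP in the gas phase, and a barrier is counted from the reactant as the data set optimised it on its own. Bond orders and charges are ours, at B3LYP-D3(BJ)/def2-SVP on the geometries of the RGD1 data set; the energies are that set's own, at B3LYP-D3/TZVP; the set assigned the saddle point to this reaction with a trained classifier, and it reports no path followed from it at a DFT level. For the fragmentation the calculation gives a barrier of 56.9 kcal/mol in electronic energy at B3LYP-D3/TZVP in the gas phase (above the reactant as the data set optimised it on its own). Between the two sides it gives a 32.4 kcal/mol reaction energy in electronic energy at B3LYP-D3/TZVP in the gas phase (between the molecules of the two sides, each as the data set optimised it on its own). For the way back, ethene adding to the other product, it gives a 24.5 kcal/mol reverse barrier in electronic energy at B3LYP-D3/TZVP in the gas phase (above the separate products, each as the data set optimised it on its own).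

What remains is to go through the forecast item by item. On the energy: the blind forecast of 42.0 kcal/mol for the barrier in electronic energy at B3LYP-D3/TZVP in the gas phase (above the reactant as the data set optimised it on its own) was 14.9 kcal/mol too low. On the bond from carbon to hydrogen: the blind forecast of 1.40 Å for C1-H1 at the transition state was 0.26 Å too short. On the bond between the two carbons: the forecast of 2.15 Å for C4-C9 was 0.15 Å too long, which counts as a hit. On where the saddle point lies: the blind forecast that the transition state would be central does not hold: the saddle point is late.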